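`C1CC1[C:1]([CH:9]=[CH2:2])=[CH2:7].O=C[C:6](F)=[CH2:5]`

How does the barrier of one ring closure between a diene and a fluorinated aldehyde respond to the group on C1 of the diene, and which other quantity changes from member to member along with it?

The one position that varies is C1 of the diene, and six groups are tried there: cyclopropyl, ethyl, bromo, acetoxy, methylsulfonyl and trifluoromethyl. The partner is always `[CH2:5]=[C:6](F)C=O`, whose C6 carries a fluorine and a formyl group and whose C5 is a methylene end. The cyclopropyl member serves as the example. Its diene is `C=CC(=C)C1CC1`, and its reaction as drawn is `C1CC1[C:1]([CH:9]=[CH2:2])=[CH2:7].O=C[C:6](F)=[CH2:5]>>O=C[C@@:6]1(F)[CH2:2][CH:9]=[C:1](C2CC2)[CH2:7][CH2:5]1`.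

What all six share can be read off the drawing. The diene has its double bonds at C1-C7 and C2-C9, and these are joined through C9-C1. Two bonds form: C2-C6 forms and C7-C5 forms. The atoms C1, C9, C2, C6, C5 and C7 thereby close into a ring of six atoms. In the same step C2-C9 drops to a single bond, C1-C7 drops to a single bond, and C6-C5 drops to a single bond, while C9-C1 rises to a double bond.

What differs sits on C1 alone. C1 takes up no new bond itself. It is one of the diene's two inner carbons, directly bonded to C7, and C2 lies two bonds away through C9. The group therefore stands on the ring that forms, beside one of the two carbons that take up a new bond.

Sorted by the atom that each group binds to C1, the members fall into four sets. A carbon stands there in three of them: the cyclopropyl member has a ring of three carbons, the ethyl member a chain of two carbons, and the trifluoromethyl member a carbon bearing three fluorines. The acetoxy member has an oxygen at that place, the methylsulfonyl member a sulfur with two oxygens and a methyl group, and the bromo member a bromine atom.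

How high, then, is the barrier in each set? Unless something else is named, an energy here is an electronic energy at ωB97M-V/def2-TZVP on geometries from B3LYP-D3(BJ)/def2-SVP in the gas phase and a barrier is counted from the separated molecules. The members are compared by their exo transition states, and the endo ones are left out. For the drawn example the calculation gives a 16.2 kcal/mol barrier in electronic energy above the separated molecules at ωB97M-V/def2-TZVP//B3LYP-D3(BJ)/def2-SVP in the gas phase for the cyclopropyl member. Beside it stands a 16.4 kcal/mol barrier in electronic energy above the separated molecules at ωB97M-V/def2-TZVP//B3LYP-D3(BJ)/def2-SVP in the gas phase for the trifluoromethyl member. Turning to two further members, the barrier in electronic energy above the separated molecules at ωB97M-V/def2-TZVP//B3LYP-D3(BJ)/def2-SVP in the gas phase for the ethyl member, 17.2 kcal/mol, and that for the bromo member, 17.4 kcal/mol, are about the same. The last pair has oxygen and sulfur at the position in question, and there the barrier in electronic energy above the separated molecules at ωB97M-V/def2-TZVP//B3LYP-D3(BJ)/def2-SVP in the gas phase for the acetoxy member, 16.1 kcal/mol, and that for the methylsulfonyl member, 15.1 kcal/mol, are about the same. Over the six members the calculation finds a range of 2.3 kcal/mol between the lowest and the highest value of the barrier in electronic energy above the separated molecules at ωB97M-V/def2-TZVP//B3LYP-D3(BJ)/def2-SVP in the gas phase in the series.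

The first quantity to set beside these barriers is the reaction energy. Each member ends as a ring with its double bond at C9-C1 and its group still on C1. What does each closure come to? The drawn example comes to a reaction energy of -49.2 kcal/mol in electronic energy between the separate, relaxed molecules of the two sides at ωB97M-V/def2-TZVP//B3LYP-D3(BJ)/def2-SVP in the gas phase for the cyclopropyl member. Next comes a reaction energy of -50.3 kcal/mol in electronic energy between the separate, relaxed molecules of the two sides at ωB97M-V/def2-TZVP//B3LYP-D3(BJ)/def2-SVP in the gas phase for the ethyl member. The computed values go on with a reaction energy of -50.7 kcal/mol in electronic energy between the separate, relaxed molecules of the two sides at ωB97M-V/def2-TZVP//B3LYP-D3(BJ)/def2-SVP in the gas phase for the bromo member. The ester-type group gives a reaction energy of -50.1 kcal/mol in electronic energy between the separate, relaxed molecules of the two sides at ωB97M-V/def2-TZVP//B3LYP-D3(BJ)/def2-SVP in the gas phase for the acetoxy member. For the sulfur-bound group there is a reaction energy of -53.3 kcal/mol in electronic energy between the separate, relaxed molecules of the two sides at ωB97M-V/def2-TZVP//B3LYP-D3(BJ)/def2-SVP in the gas phase for the methylsulfonyl member. The series closes its list with a reaction energy of -52.6 kcal/mol in electronic energy between the separate, relaxed molecules of the two sides at ωB97M-V/def2-TZVP//B3LYP-D3(BJ)/def2-SVP in the gas phase for the trifluoromethyl member.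

The second quantity is how evenly the two new bonds change. The bond orders are of Wiberg's kind, in the IAO basis, at B3LYP-D3(BJ)/def2-SVP. The first three groups named above show a synchronicity of 0.55 at the transition state of the cyclopropyl member, a synchronicity of 0.58 at the transition state of the ethyl member and a synchronicity of 0.56 at the transition state of the bromo member. The other three show a synchronicity of 0.57 at the transition state of the acetoxy member, a synchronicity of 0.60 at the transition state of the methylsulfonyl member and a synchronicity of 0.60 at the transition state of the trifluoromethyl member.

Which of the two new bonds has come further, the one at C7, next to the group, or the one at C2? C7-C5 is further along than C2-C6 at the transition state of the cyclopropyl member. In numbers, C2-C6 has made 18% of its change in bond order at the transition state of the cyclopropyl member, and C7-C5 has made 48% of its change in bond order. The sulfur-bound group gives the next case: at the transition state of the methylsulfonyl member, C7-C5 is further along than C2-C6. There C2-C6 has made 20% of its change in bond order at the transition state of the methylsulfonyl member, and C7-C5 has made 47% of its change in bond order.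

Where on the path does the saddle point stand? The transition state is early in all six members.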